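A student asks: in the step `COC(=O)c1c2CCCc2[n+]([c:2]([Cl:1])c1)[O-].c1ccn[n-:8]1>>C1c2c([n+]([c:2](-[n:8]3nccc3)cc2C(OC)=O)[O-])CC1.[Cl-:1]`, what is the barrier, and how long are the two changing bonds at the saddle point?

The forecaster's first thought on seeing these structures was that the ring would be poor in electrons. It reasoned that the formally cationic ring nitrogen would pull density from C2. The ester group was thought to add further activation by induction. The forecaster judged the pyrazolide to be a soft, delocalised anion of only moderate basicity. The neighbouring oxide oxygen was expected to repel the incoming anion somewhat. Chloride was thought to be a good leaving group.

The forecaster reasoned that the barrier would have to pay for losing the ion-dipole contacts with ring hydrogens and for disrupting the aromatic ring. It thought that charge spreading into the ring would keep that cost in check. For the geometry, the forecaster pictured the forming C2-N8 bond as somewhat longer than a finished one. The forecaster expected C2-Cl1 to be clearly stretched, because it reasoned that the ring's capacity to hold charge would let the nucleophile come in ahead of chloride departure.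

Now let us go through what the calculation says, one item at a time.

The drawing shows an attack of an anionic nucleophile at a halogen-bearing aromatic carbon.

The energies and coordinates come from a neural network potential named OrbMol v2.

For everything below, gas-phase free energy (1 atm, 298 K, Grimme's treatment of low modes) is meant, measured from the complex of both partners, except where stated.

Now for your barrier. This step has an 18.4 kcal/mol barrier. The blind guess of 12.0 kcal/mol for the barrier was 6.4 kcal/mol too low. Next comes a reaction energy of -28.0 kcal/mol between the path's two minima, with the products together as one complex. A single initial conformer underlies the barrier.

Your second question concerns the bonds. Before we read them, note that bond orders (Wiberg) and charges come from GFN2-xTB.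

Begin with the bond between the ring carbon and the pyrazolide nitrogen: C2-N8 forms in this step. The saddle point shows C2-N8 measuring 1.92 Å at the transition state, and the guess of 1.88 Å for C2-N8 came out 0.04 Å too short. That same structure has C2-N8 with a bond order of 0.43. For comparison, the product has C2-N8 at 1.40 Å at the end of the path.

Then the other bond: C2-Cl1 breaks in the same step, and chloride is the second product. The reactant has C2-Cl1 measuring 1.72 Å at the path's reactant end. The saddle point has C2-Cl1 with a bond order of 0.95 in the transition structure, and it shows C2-Cl1 measuring 1.75 Å in the transition structure. The forecast of 2.08 Å for C2-Cl1 was 0.33 Å too long. The potential was trained to match ωB97M-V/def2-TZVPD. The energy of the saddle point was lowered by three tenths of a kcal/mol, to match DFT on related steps.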